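The forecaster could see the structures, the bonds that change, the level and the medium, but could see no number of the calculation. The step as drawn is `C[C:8](=[O:9])[N:2](c1ccc(Br)cc1)[SiH3:5]>>C/[C:8]([O:9][SiH3:5])=[N:2]\c1ccc(Br)cc1`. As drawn, from left to right, this step is a 1,3-shift of a silyl group from nitrogen to oxygen. On the left Si5 is bonded to N2, which also carries the bromophenyl ring and C8, and C8 bears a methyl group and the carbonyl oxygen O9. On the right Si5 is bonded to O9, and C8 is double-bonded to N2. The Si5-O9 bond forms and the Si5-N2 bond breaks, while N2-C8 rises to a double bond and C8-O9 drops to a single bond.

The forecaster pictured Si5 between N2 and O9 in a roughly trigonal-bipyramidal environment. It reasoned that silicon would tolerate such hypercoordination well. The forecaster argued that the bromophenyl group would make N2 a poorer donor to silicon and would loosen Si5-N2. It reasoned that the methyl group on C8 would slightly enrich O9 and help it bind silicon. The forecaster judged that silicon's preference for oxygen over nitrogen should leave the shift roughly thermoneutral or modestly downhill. The forecaster concluded that a shift of that kind should stretch both partial bonds by a similar fraction. The forecaster expected Si5-N2 to be lengthened and Si5-O9 to be still long at the transition state, and it guessed a figure for each. Such a symmetric arrangement should place the transition state centrally. The forecaster reasoned that hypercoordinate silicon would lower the barrier and that the loss of amide conjugation would raise it. It guessed one figure for the balance of the two.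

The calculation speaks to each of these in turn. Along the path the bonds change in one stage, and the saddle point between the two structures carries a single imaginary frequency of 276i cm-1. On the nitrogen side the path opens with Si5-N2 at 1.80 Å at the reactant end of the path, and the saddle point has Si5-N2 at 2.04 Å at the transition state. The forecast of 2.05 Å for Si5-N2 is 0.01 Å longer than the calculated value and counts as a hit. On the oxygen side the path ends with Si5-O9 at 1.72 Å at the product end of the path, and the saddle point has Si5-O9 at 1.94 Å at the transition state. The forecast of 1.95 Å for Si5-O9 is 0.01 Å longer than the calculated value and counts as a hit.

The charges are IAO charges and the bond orders are of Wiberg's kind, in the IAO basis, at B3LYP-D3(BJ)/def2-SVP. How far have the bonds come at the saddle point? The two bonds to silicon show an Si5-O9 bond order of 0.45 at the transition state and an Si5-N2 bond order of 0.46. The bonds to C8 show an N2-C8 bond order of 1.48 and a C8-O9 bond order of 1.32. In terms of progress, Si5-O9 stands at 58% of its change in bond order, and Si5-N2 stands at 46% of its change in bond order. On average the two forming and breaking bonds stand at 52% of their change in bond order, alongside a synchronicity of 0.88 at the transition state. In the motion across the saddle point, of the stretching of the two forming and breaking bonds in the imaginary mode, Si5-O9 makes up 56%, and of the stretching of the two forming and breaking bonds in the imaginary mode, Si5-N2 makes up 44%. The blind forecast that the transition state would be central holds: this is a central transition state.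

There remains the height of the climb. What follows is electronic energy at ωB97M-V/def2-TZVP on geometries from B3LYP-D3(BJ)/def2-SVP in the gas phase wherever nothing else is named, with each barrier counted from the reactant at its lowest located minimum. For this shift the calculation returns a barrier of 10.7 kcal/mol in electronic energy above the reactant at its lowest located minimum at ωB97M-V/def2-TZVP//B3LYP-D3(BJ)/def2-SVP in the gas phase. The blind forecast of 23.0 kcal/mol for the barrier in electronic energy above the reactant at its lowest located minimum at ωB97M-V/def2-TZVP//B3LYP-D3(BJ)/def2-SVP in the gas phase lies 12.3 kcal/mol over the calculated value.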